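How high is the barrier of this step, and how far does the number differ from one level of theory to another?

Start with the bonds to be made in `C[C:7](=[CH2:6])[C:9](Cl)=[CH2:5].FC[CH:3]=[O:4]>>C[C:7]1=[C:9](Cl)[CH2:5][C@H:3](CF)[O:4][CH2:6]1`: C5-C3 and C6-O4 are the two new ones. As drawn, from left to right, this step is a hetero-Diels-Alder reaction of a diene with a heterodienophile. In the diene `[CH2:6]=[C:7](C)[C:9](=[CH2:5])Cl`, C5 and C6 are the two methylene ends, C9 carries the chlorine and C7 carries the methyl group. In `[O:4]=[CH:3]CF`, C3 is the carbonyl carbon with its fluoromethyl group, and O4 is the oxygen.

Now the rest of the drawing. C3-O4 drops to a single bond. C5-C9 drops to a single bond, C7-C6 drops to a single bond, and C9-C7 rises to a double bond. Walk around the product and you pass C7, C9, C5, C3, O4 and C6: a ring of six atoms as drawn.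

The saddle point and the minima on both sides were optimised at B3LYP-D3(BJ)/def2-SVP. The other two levels, B3LYP/def2-SVP and M06-2X/def2-TZVP, are single points on those geometries. At the saddle point the reacting atoms form a ring of six atoms, and the shape is exo.

Two questions are open. What does going to each of the other levels do to the barrier? And what barrier stands at each level?

Here the level is B3LYP-D3(BJ)/def2-SVP in the gas phase, energies are told in electronic energy and a barrier is measured from the separated molecules, save where something else is named. Taking the shifts in turn, going from B3LYP-D3(BJ)/def2-SVP to B3LYP/def2-SVP//B3LYP-D3(BJ)/def2-SVP, in electronic energy in the gas phase, raises the barrier, counted from the separated molecules, by 6.5 kcal/mol. For the other single point, going from B3LYP-D3(BJ)/def2-SVP to M06-2X/def2-TZVP//B3LYP-D3(BJ)/def2-SVP, in electronic energy in the gas phase, raises the barrier, counted from the separated molecules, by 6.7 kcal/mol.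

As for the barrier at each level, the barrier in electronic energy above the separated molecules in the gas phase, always with the saddle point and the minima on both sides as optimised at B3LYP-D3(BJ)/def2-SVP, comes to 16.2 kcal/mol at B3LYP-D3(BJ)/def2-SVP, 22.7 kcal/mol at B3LYP/def2-SVP and 22.9 kcal/mol at M06-2X/def2-TZVP.

Now the product side. The step comes out with a -33.3 kcal/mol reaction energy at B3LYP-D3(BJ)/def2-SVP in the gas phase, in electronic energy, between the separate, relaxed molecules of the two sides. Next comes a -28.1 kcal/mol reaction energy at B3LYP/def2-SVP//B3LYP-D3(BJ)/def2-SVP in the gas phase, in electronic energy, between the separate, relaxed molecules of the two sides. The last of the three is a -33.1 kcal/mol reaction energy at M06-2X/def2-TZVP//B3LYP-D3(BJ)/def2-SVP in the gas phase, in electronic energy, between the separate, relaxed molecules of the two sides.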